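`[CH2:7]=[N+:1]=[N-:3].N#CC[C:5]#[CH:9]>>N#CC[C:5]1=[CH:9][N:3]=[N:1][CH2:7]1`

`Clc1ccc([CH:7]=[N+:1]=[N-:3])cc1.N#CC[C:5]#[CH:9]>>N#CC[C:5]1=[CH:9][N:3]=[N:1][C@@H:7]1c1ccc(Cl)cc1`

The two reactions drawn here belong to one class: read from left to right, each is a 1,3-dipolar cycloaddition of a diazo compound to an alkyne.

The hydrogen member and the 4-chlorophenyl member start from the same alkyne: a terminal alkyne in which C5 and C9 share the triple bond, C9 carries its hydrogen and C5 carries a cyanomethyl group. Both diazo compounds also share one chain of atoms: carbon C7 is bonded to N1, the central nitrogen with the positive charge, and N1 is bonded to N3, the end nitrogen with the negative charge. In the hydrogen member the diazo compound is diazomethane, with two hydrogens on C7. In the 4-chlorophenyl member, a 4-chlorophenyl group takes the place of one of those hydrogens.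

Two bonds form in each reaction: C7-C5 and N3-C9. As drawn, every pair of atoms bonded at the start stays bonded. C7-N1 drops to a single bond, and C5-C9, a triple bond in the alkyne, is a double bond in the product. The changed group sits directly on C7, an atom that gains a new bond, and its chlorine sits further off, across the benzene ring.

Each product is a five-membered ring of C5, C9, N3, N1 and C7, with C5-C9 and N1-N3 as its two double bonds. The cyanomethyl group stays on C5. C7 holds two hydrogens in the hydrogen member's product. In the 4-chlorophenyl member's product it holds one hydrogen and the 4-chlorophenyl group, and it is drawn as a stereocentre.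

Which barrier is the lower is said only for gaps over 1.0 kcal/mol; each structure is the one optimised at B3LYP-D3(BJ)/def2-SVP, whatever the level of its energy; both members' barriers are counted from the separated molecules; all barriers here are electronic energies in the gas phase.

The barriers at M06-2X/def2-TZVP are 15.9 kcal/mol for the hydrogen member and 14.6 kcal/mol for the 4-chlorophenyl member, a gap of 1.3 kcal/mol with the 4-chlorophenyl member as the lower.

At ωB97M-V/def2-TZVP the barrier is 14.8 kcal/mol for the hydrogen member and 12.7 kcal/mol for the 4-chlorophenyl member; the gap is 2.1 kcal/mol, and the lower barrier is the 4-chlorophenyl member's.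

Set against M06-2X/def2-TZVP, ωB97M-V/def2-TZVP moves the hydrogen member's barrier by -1.1 kcal/mol and the 4-chlorophenyl member's by -1.9 kcal/mol; taken as the 4-chlorophenyl member's barrier less the hydrogen member's, the gap is -1.3 kcal/mol at M06-2X/def2-TZVP and -2.1 kcal/mol at ωB97M-V/def2-TZVP, a move of 0.8 kcal/mol.

Among 329 counted pairs that 315 reactions of the class form, a gap moves by 0.2 kcal/mol in the median where a barrier moves by 1.7 kcal/mol (sizes alone), and by 0.5 kcal/mol or less in eight pairs of ten; where the gap is called at M06-2X/def2-TZVP, in 252 pairs, the order holds at ωB97M-V/def2-TZVP in 239, turns in none and is too close to call in 13; the count takes in this pair too.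

Should a further pair of this class come up, carry the gap over from M06-2X/def2-TZVP to ωB97M-V/def2-TZVP unchanged and allow 0.5 kcal/mol, which covers eight cases of ten; against a gap's 0.2 kcal/mol, a barrier's own median move is 1.7 kcal/mol: twice as much or more; these numbers leave aside how near either level comes to the truth.

Worked on this pair: a move of 0.8 kcal/mol, beyond the allowance of 0.5 kcal/mol; the 4-chlorophenyl member has the lower barrier at M06-2X/def2-TZVP and at ωB97M-V/def2-TZVP alike: the order holds.

How often such an estimate holds was counted on some computed cases of the class; for further cases it may hold less often.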